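A: Here is the 2-methoxyphenyl member as drawn: `COc1ccccc1[S@@:3](=[O:4])[S:5][CH3:8]>>COc1ccccc1[S:3][OH:4].[S:5]=[CH2:8]`. Beside it stands the 4-bromophenyl member: `Brc1ccc([S@:3]([S:5][CH3:8])=[O:4])cc1>>[CH2:8]=[S:5].Brc1ccc([S:3][OH:4])cc1`.

B: What sits on the reacting atoms?

A: S3 carries the aryl ring and the oxygen O4, and it is bonded to S5, which bears the methyl carbon C8. The two members differ only in the aryl group on S3, an atom that loses a bond. In one, the methoxy group stands on the ring carbon next to the one bonded to S3. In the other, the bromine stands on the ring carbon opposite that one.

B: And the bonds that change?

A: H8 must pass from C8 to O4. H8-O4 forms, H8-C8 breaks and S5-S3 breaks.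

B: What would one expect from the structures alone?

A: The forecaster reasoned that the bromine would withdraw electrons mildly and ease the loosening of S5-S3. The forecaster expected the effects of the methoxy group on O4 and S3 to partly cancel. The forecaster thought that a contact between the methoxy oxygen and S3 would lower the reactant and weaken at the transition state. The forecaster concluded that the 4-bromophenyl member would have the lower barrier, and it guessed the size of the gap. Here the level is ωB97M-V/def2-TZVP//B3LYP-D3(BJ)/def2-SVP in the gas phase, energies are told in electronic energy and a barrier is measured from the reactant at its lowest located minimum, save where something else is named. The blind forecast that the 4-bromophenyl member would have the lower barrier does not hold: the barrier in electronic energy above the reactant at its lowest located minimum at ωB97M-V/def2-TZVP//B3LYP-D3(BJ)/def2-SVP in the gas phase for the 2-methoxyphenyl member, 28.5 kcal/mol, is lower than that for the 4-bromophenyl member, 29.9 kcal/mol. On the size of the gap, the blind forecast of 1.5 kcal/mol for the gap by which the 4-bromophenyl member would lie below the other, both barriers taken in electronic energy above the reactant at its lowest located minimum at ωB97M-V/def2-TZVP//B3LYP-D3(BJ)/def2-SVP in the gas phase, came out 2.9 kcal/mol too large.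

B: Put the two barriers side by side for me.

A: Side by side, the barrier in electronic energy above the reactant at its lowest located minimum at ωB97M-V/def2-TZVP//B3LYP-D3(BJ)/def2-SVP in the gas phase of the 2-methoxyphenyl member lies 1.4 kcal/mol below that of the 4-bromophenyl member.

B: Now each transition state. Take S5-S3 on the atom bearing the aryl group, then the two bonds to H8. How far has each come?

A: The bond orders are of Wiberg's kind, in the IAO basis, at B3LYP-D3(BJ)/def2-SVP. At the transition state of the 2-methoxyphenyl member, H8-O4 and S5-S3 are about equally far along, and H8-C8 and H8-O4 are about equally far along at the transition state of the 2-methoxyphenyl member.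

B: And in the 4-bromophenyl member?

A: H8-O4, H8-C8 and S5-S3 are about equally far along at the transition state of the 4-bromophenyl member.

B: What about the distances and the position on the path?

A: Across the pair, the two members are about the same in the H8-O4 distance, the H8-C8 distance, the S5-S3 distance, the mean share of their change in bond order that the three forming and breaking bonds have made and the synchronicity, all at the transition state. In the calculation, the transition state is central in both members.

B: Where does the step end?

A: At the end of the step, the reaction energy in electronic energy between the separate, relaxed molecules of the two sides at ωB97M-V/def2-TZVP//B3LYP-D3(BJ)/def2-SVP in the gas phase for the 4-bromophenyl member, 26.1 kcal/mol, and that for the 2-methoxyphenyl member, 25.6 kcal/mol, are about the same.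

B: And the barriers at the level of the geometries?

A: There, the barrier in electronic energy above the reactant at its lowest located minimum at B3LYP-D3(BJ)/def2-SVP in the gas phase for the 4-bromophenyl member, 18.3 kcal/mol, and that for the 2-methoxyphenyl member, 17.6 kcal/mol, are about the same.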